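Let us put the structures on the board and begin where the forecaster began. On seeing the reactant `O=S1(=O)CC=C[C@@H]1c1ccccc1F` next to its two products, `O=S=O` and `C=C/C=C/c1ccccc1F`, the forecaster thought of a cyclic sulfone that would give up sulfur dioxide while its ring opens to a diene. With labels the whole change is `O=[S:7]1(=O)[CH2:4][CH:1]=[CH:3][C@@H:5]1c1ccccc1F>>O=[S:7]=O.Fc1ccccc1/[CH:5]=[CH:3]/[CH:1]=[CH2:4]`.

What can we read off the drawing ourselves? The ring has five members: S7, C4, C1, C3 and C5. S7 carries two oxygen atoms and is bonded to C4 on one side and to C5 on the other. C4 is a methylene carbon. C5 carries one hydrogen and the fluorophenyl ring. In the reactant the double bond of the ring lies between C1 and C3. Going to the products, C4-S7 breaks and C5-S7 breaks. C4-C1 rises to a double bond, C3-C5 rises to a double bond, and C1-C3 drops to a single bond. That is all the drawing tells us.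

Now the forecaster's argument on the two breaking bonds. The forecaster reasoned that the two ends are not equivalent, since one is a plain methylene and the other bears the aryl group. It reasoned that the character developing on C5 as its bond to sulfur stretches would spread into the aromatic ring. The fluorine was thought to temper that help somewhat, but the benzylic conjugation should still count for more. The forecaster concluded that C5-S7 would loosen more readily and should be the longer of the two at the transition state. Both were expected to stand beyond an ordinary carbon-sulfur single bond and yet short of full separation.

On the barrier, the forecaster argued that the extrusion would be electronically costly, because two sigma bonds should be largely broken before the new pi bonds are there to pay back. The aryl group was expected to take something off that cost through the same benzylic stabilisation. On the look of the saddle point, the forecaster judged that stretched carbon-sulfur bonds beside a diene only partly formed should mean a central transition state.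

So much for the reasoning from the structures alone; we turn to the calculation, and we start with geometry. The optimised structures have C4-S7 at 1.84 Å at the reactant end of the path and C5-S7 at 1.89 Å. At the saddle point we take the methylene side: there we find C4-S7 at 2.21 Å at the transition state. For this bond, the forecast of 2.30 Å for C4-S7 came out 0.09 Å too long, which counts as a hit. On the benzylic side the computed structure has C5-S7 at 2.41 Å. The forecast of 2.60 Å for C5-S7 came out 0.19 Å too long.

Next we ask how the electrons are shared out at that point, and we need a convention for it: bond orders are Wiberg bond orders in the IAO basis and charges are IAO charges, at B3LYP-D3(BJ)/def2-SVP. The two bonds to sulfur appear as C4-S7 with a bond order of 0.40 at the transition state and C5-S7 with a bond order of 0.28. In the carbon chain we have C4-C1 with a bond order of 1.33, C3-C5 with a bond order of 1.33 and C1-C3 with a bond order of 1.52. Turned into progress, C4-S7 has made 46% of its change in bond order, and C5-S7 has made 61% of its change in bond order. As for the whole course, along the path the bonds change in one stage. We also note that on average the two breaking bonds stand at 54% of their change in bond order at the transition state. On the position of the saddle point along the way, the blind forecast that the transition state would be central holds: the transition state is central.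

The charges can go on the board as well, each atom in reactant and saddle point side by side. Sulfur carries 1.89 e on S7 at the reactant end of the path and 1.52 e on S7 at the transition state. For the benzylic carbon the values are -0.29 e on C5 at the reactant end of the path and -0.16 e on C5 at the transition state.

What remains is the energy, and one sentence of convention comes before it: unless something else is named, an energy here is an electronic energy at PBE0-D3(BJ)/def2-SVP on geometries from B3LYP-D3(BJ)/def2-SVP in the gas phase, and a barrier is counted from the reactant at its lowest located minimum. Between the two sides of the equation the calculation gives a reaction energy of 14.6 kcal/mol in electronic energy between the separate, relaxed molecules of the two sides at PBE0-D3(BJ)/def2-SVP//B3LYP-D3(BJ)/def2-SVP in the gas phase. The climb to the saddle point comes out as a 22.5 kcal/mol barrier in electronic energy above the reactant at its lowest located minimum at PBE0-D3(BJ)/def2-SVP//B3LYP-D3(BJ)/def2-SVP in the gas phase. Set against that number, the blind forecast of 31.0 kcal/mol for the barrier in electronic energy above the reactant at its lowest located minimum at PBE0-D3(BJ)/def2-SVP//B3LYP-D3(BJ)/def2-SVP in the gas phase came out 8.5 kcal/mol too high.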